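Student: How close can someone come to the barrier and the transition-state geometry of this cycloaddition with only the drawings to go on?

Let us begin with what the forecaster could see, and what not. It had the two drawn molecules, the list of bonds that change, the level and medium of the calculation, and the wanted arrangement, endo and with the amide carbonyl group s-cis to the reacting double bond beside it. It had no energy, no length and no bond order. The reaction as drawn is `Br[C:4]([CH:1]=[CH2:6])=[CH2:9].NC(=O)[CH:7]=[CH2:8]>>NC(=O)[C@H:7]1[CH2:9][C:4](Br)=[CH:1][CH2:6][CH2:8]1`. To fix the names, partner A is `[CH2:6]=[CH:1][C:4](=[CH2:9])Br`, which bears C1, C4, C6 and C9, and partner B is `[CH2:8]=[CH:7]C(N)=O`, which bears C7 and C8. From the drawings alone anyone can follow the bookkeeping. C6-C8 forms and C9-C7 forms, and so a six-membered carbon ring closes. C1-C4 rises to a double bond. C6-C1 drops to a single bond, C4-C9 drops to a single bond, and C8-C7 drops to a single bond. The bromine stands on C4, next to C9, and the amide group stands on C7.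

Now the reasoning. The forecaster reasoned that the amide group pulls electron density off the double bond of the acrylamide. It thought that this polarization should leave the unsubstituted end C8 as the more reactive carbon. The bond from C8 to C6 was therefore expected to be the shorter of the two at the transition state, while the bond at the substituted carbon C7 was expected to stay longer. The forecaster judged the bromine to be a small disturbance of the bromodiene. It argued that joining the amide-bearing carbon to C9, the end carbon next to the brominated one, was not the electronically best pairing, so it expected a barrier somewhat above that of an unperturbed case. The forecaster reasoned that bringing two molecules together in the gas phase should cost a large entropic penalty in free energy. With both new bonds pictured as still long, the forecaster concluded that the transition state would lie on the early side of the path.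

Turn now to the calculation, geometry before energy. As to the course of the reaction, the path runs in one stage, and the reacting atoms form a ring of six at the saddle point. The optimised saddle point has C6-C8 at 2.15 Å at the transition state. On that distance, the forecast of 2.22 Å for C6-C8 was 0.07 Å too long, which counts as a hit. The other new bond appears with C9-C7 at 2.39 Å. The forecast of 2.40 Å for C9-C7 was 0.01 Å too long, which counts as a hit. For scale, the finished ring has C6-C8 at 1.55 Å at the product end of the path and C9-C7 at 1.55 Å.

How far has the bonding itself come at that point? A word on definitions is needed here: the charges are IAO charges and the bond orders are of Wiberg's kind, in the IAO basis, at B3LYP-D3(BJ)/def2-SVP. By that count, C6-C8 has made 41% of its change in bond order at the transition state, and C9-C7 has made 29% of its change in bond order. For the pair, the two forming bonds have made 35% of their change in bond order on average. Regarding the position of the saddle point along the path, the blind forecast that the transition state would be early holds: the transition state is early.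

That leaves the height, and a convention must be set before any energy appears: the level is ωB97M-V/def2-TZVP//B3LYP-D3(BJ)/def2-SVP in the gas phase and the energies are given in free energy (harmonic, 1 M), unless something else is named; a barrier is counted from the separated molecules. The answer depends on the functional and the basis set chosen, and it helps to see the spread: on the geometries optimised at B3LYP-D3(BJ)/def2-SVP, the saddle point's and those of the minima on both sides, the barrier in free energy (harmonic, 1 M) above the separated molecules in the gas phase comes to 24.4 kcal/mol at B3LYP-D3(BJ)/def2-SVP, 28.5 kcal/mol at B3LYP-D3(BJ)/def2-TZVP, 22.8 kcal/mol at PBE0-D3(BJ)/def2-SVP, 25.7 kcal/mol at PBE0-D3(BJ)/def2-TZVP and 31.1 kcal/mol at ωB97M-V/def2-TZVP. The climb to the saddle point of this cycloaddition comes out as a barrier of 31.1 kcal/mol in free energy (harmonic, 1 M) above the separated molecules at ωB97M-V/def2-TZVP//B3LYP-D3(BJ)/def2-SVP in the gas phase. Set beside it, the blind forecast of 27.0 kcal/mol for the barrier in free energy (harmonic, 1 M) above the separated molecules at ωB97M-V/def2-TZVP//B3LYP-D3(BJ)/def2-SVP in the gas phase was 4.1 kcal/mol too low.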